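`CC(C)(C)[N+:6](=[CH2:7])[O-:2].C[C:1]#[CH:8]`

The ring of atoms in which the bonds change has five members at the saddle point, O2, N6, C7, C8 and C1, and they come out of this reaction: `CC(C)(C)[N+:6](=[CH2:7])[O-:2].C[C:1]#[CH:8]>>CC(C)(C)[N:6]1[CH2:7][CH:8]=[C:1](C)[O:2]1`. The step drawn here, read from left to right, is a 1,3-dipolar cycloaddition of a nitrone to an alkyne.

Note to self: read the two partners separately before anything else. The nitrone is `CC(C)(C)[N+:6](=[CH2:7])[O-:2]`. Its reacting stretch is three atoms long: O2, N6, C7. O2 is a terminal oxygen with a formal negative charge, bonded only to N6. N6 carries the formal positive charge, is double-bonded to C7, and also bears a tert-butyl group, so the carbon attached to N6 there has three methyl groups and no hydrogen. C7 is a plain methylene end, with two hydrogens and N6 as its only heavy neighbour.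

The alkyne is `C[C:1]#[CH:8]`, propyne. Its reacting stretch is two atoms, C8 and C1, joined by the triple bond. C8 is the terminal carbon and holds one hydrogen. C1 is the internal carbon and holds the methyl group. The two ends of the alkyne differ, and the drawing says which goes where: C7 meets C8, and O2 meets C1.

Now the changes, bond by bond. Two bonds form, C7-C8 and O2-C1. C7-N6 drops to a single bond. C8-C1 is triple on the left of the arrow and double on the right. N6-O2 is drawn as a single bond on both sides, so the drawing alone says nothing about it.

The product is `CC(C)(C)[N:6]1[CH2:7][CH:8]=[C:1](C)[O:2]1`, neutral as drawn, with the formal charges on N6 and O2 gone. It holds one ring of five atoms. Going round it: N6, C7, C8, C1, O2, and back to N6. The ring double bond lies between C8 and C1, and C1 carries both the methyl group and O2.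

Tally of what sits at the reacting atoms: the tert-butyl group on N6, the methyl group on C1, two hydrogens on C7, one hydrogen on C8, and nothing on O2 beyond its two ring bonds.

Counted from the complex of the two partners, the energies are electronic, at B3LYP-D3(BJ)/def2-SVP in the gas phase; how far a bond has come is measured by the share made of its change in Wiberg bond order from end to end of the path. 15.8 kcal/mol is the barrier, -42.4 kcal/mol the reaction energy. At the saddle point C7-C8 measures 2.14 Å (bond order 0.37) and O2-C1 measures 2.18 Å (bond order 0.28). The 223 steps of its class, computed alike, have a median of 31% for how far the two forming bonds have come at the saddle point, and eight of ten lie between 28% and 33%; here it is 32% on the mean: this step lies at the upper edge of that span. Of these steps the half with a reaction energy of -43.3 kcal/mol or under has its saddle points at a median of 29%, the other half at 32%: in this class the bonds have come less far at the saddle points of the more downhill steps; this step is of the less downhill half. Beside two other classes computed alike, from the most downhill on, each with its median reaction energy and the median of how far the bonds have come at its saddle points: this step's class, 223 steps: -43.3 kcal/mol, 31%; a loss of carbon dioxide from a beta-lactone ([2+2] cycloreversion to an alkene), 142 steps: -14.7 kcal/mol, 59%; a [2+2] cycloreversion of a beta-lactam to an alkene and an isocyanate, 34 steps: +13.8 kcal/mol, 66%.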